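Made and broken in `COC[CH2:4][OH:1].C1CC[C:3](=[O:9])C1>>COC[CH:4]=[O:1].C1CC[CH:3]([OH:9])C1`: H4-C3 and H1-O9 form, H4-C4 and O1-H1 break. As drawn, from left to right, this step is an uncatalysed transfer of two hydrogens from an alcohol to a carbonyl group.

The alcohol, `COC[CH2:4][OH:1]`, is a two-carbon chain with a methoxy group at one end. The other end is C4, which carries O1, H4 and one further hydrogen that stays on it. One methylene carbon lies between C4 and the methoxy oxygen, and neither that carbon nor the methoxy group has a bond on the list of changes. H1 sits on O1, and C4 has only one carbon neighbour, so this is a primary alcohol.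

The carbonyl compound, `C1CC[C:3](=[O:9])C1`, is cyclopentanone, a ring of five carbons. C3 is the ring's carbonyl carbon, with O9 attached by a double bond and a methylene carbon on either side. Neither C3 nor O9 bears a hydrogen here. Both molecules are neutral as drawn, and no atom on either side of the arrow has a formal charge.

H4 is bound to carbon on both sides of the arrow, and H1 is bound to oxygen on both sides. With H4 and H1 gone from the alcohol, C4-O1 rises to a double bond. On the ketone, C3-O9 drops to a single bond. New in the products are an aldehyde group at C4 of `COC[CH:4]=[O:1]` and, in the secondary alcohol `[OH:9][CH:3]1CCCC1`, the former H4 on C3 and the former H1 on O9.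

Electronic energies in the gas phase, barriers from the separated molecules; both levels on geometries from B3LYP-D3(BJ)/def2-SVP. From B3LYP-D3(BJ)/def2-SVP to ωB97M-V/def2-TZVP this step's barrier goes from 23.6 kcal/mol to 32.5 kcal/mol: by +8.9 kcal/mol. The class's own record, 51 steps computed alike: a median move of +9.0 kcal/mol, eight of ten from +8.6 kcal/mol to +10.0 kcal/mol: this step lies inside that span. The barrier at B3LYP-D3(BJ)/def2-SVP with the class's median added came within 1.0 kcal/mol of the barrier at ωB97M-V/def2-TZVP in eight of ten or more of these steps: allow for as much on a next step of the class. This step's own sum, 32.6 kcal/mol, misses its barrier at ωB97M-V/def2-TZVP by 0.1 kcal/mol: within the allowance; taken as it is, the barrier at B3LYP-D3(BJ)/def2-SVP misses that at ωB97M-V/def2-TZVP by 8.9 kcal/mol; this step is itself among the 51 steps counted.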